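I start with the bonds, and the drawn reaction sets them out: `[CH:4](Cc1ccccc1)C/C(=N\O)c1ncccc1.COC([CH:8]=[CH2:5])=O>>c1(ccccn1)/C(C[C@H:4]([CH2:5][CH:8]C(OC)=O)Cc1ccccc1)=N/O`. One bond has to form, C4-C5. No bond breaks outright. C5-C8 becomes a single bond. The drawing shows an addition of a carbon radical to an alkene bearing an acceptor group.

Now the atoms around those bonds. C4 is the carbon with the unpaired electron. It carries one hydrogen and two methylene groups. One methylene group leads to a phenyl ring. The other leads to the oxime carbon, and that carbon bears a pyridine ring. C5 is the bare methylene end of the alkene. C8 is the other alkene carbon, and it carries the ester group. In the product, C4 has four single bonds and C8 holds the unpaired electron, right next to the ester group.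

I have three questions. How long is the forming bond at the saddle point? How far has C5-C8 stretched there? How high is the climb, and where does the step finish? I take them one at a time.

The computation returns a C4-C5 separation of 2.30 Å in the transition structure and C5-C8 measuring 1.36 Å at the saddle point. I need the outer pictures beside those numbers. The alkene bond shows C5-C8 of length 1.32 Å at the path's reactant end and C5-C8 measuring 1.48 Å at the end of the path. For the new bond I note C4-C5 measuring 1.54 Å at the product end.

Now the energy: numbers mean gas-phase electronic energy, counted from the complex of both partners, save where noted. The origin of both geometries and energies is OrbMol v2, which is a neural network potential. How high is the climb? I write down an 8.9 kcal/mol barrier. Where does the step finish? I get a reaction energy of -24.6 kcal/mol from one end of the path to the other. The barrier belongs to one initial conformer. The potential was fitted to ωB97M-V in def2-TZVPD.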